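Here is a question for you: what happens to a ring closure when you change one group that sits on none of the reacting atoms?

Start with the reaction as drawn for the methoxymethyl member: `CC(=O)/[CH:7]=[CH:6]/[CH:2]=[CH2:8].COCC[CH:1]=[O:4]>>COCC[C@H:1]1[CH2:8][CH:2]=[CH:6][C@@H:7](C(C)=O)[O:4]1`. You have the unsaturated ketone `CC(=O)/[CH:7]=[CH:6]/[CH:2]=[CH2:8]` and the aldehyde `COCC[CH:1]=[O:4]`. The second member keeps that ketone and brings the aldehyde `c1coc(C[CH:1]=[O:4])c1`. Read the bonds off the drawing. C8-C1 forms and C7-O4 forms, so the product carries a six-membered ring with one oxygen in it. C1-O4 drops to a single bond, C8-C2 drops to a single bond, C6-C7 drops to a single bond, and C2-C6 rises to a double bond.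

Now, where is the change? C1 is the aldehyde carbon, and it gains a bond. A methylene carbon stands next to C1, and on that methylene hangs the group that varies: methoxymethyl in one member, 2-furyl in the other. That group therefore sits on no atom that gains a bond, but on a neighbour of one.

So what stays open? Does the barrier move at all? Do the two new bonds keep the same relation to each other? Does the step end in the same place?

Take the barrier. Energies are given in electronic energy at ωB97M-V/def2-TZVP//B3LYP-D3(BJ)/def2-SVP in the gas phase and a barrier is counted from the separated molecules, unless something else is named. Between the two aldehydes, from the 2-furyl member to the methoxymethyl member the barrier in electronic energy above the separated molecules at ωB97M-V/def2-TZVP//B3LYP-D3(BJ)/def2-SVP in the gas phase goes up by 2.7 kcal/mol, from 23.0 kcal/mol to 25.7 kcal/mol.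

Next, look at each transition state. The methoxymethyl member has a ring of six reacting atoms, endo, with the ketone's carbonyl group s-cis to the reacting double bond beside it. The 2-furyl member has a ring of six reacting atoms, endo, with the ketone's carbonyl group s-cis to the reacting double bond beside it.

The varied group hangs on the neighbour of C1. Which bond does that send you to? C8-C1, and then C7-O4. The bond orders are of Wiberg's kind, in the IAO basis, at B3LYP-D3(BJ)/def2-SVP. C8-C1 is further along than C7-O4 at the transition state of the methoxymethyl member. Turn to the 2-furyl member: at the transition state of the 2-furyl member, C7-O4 is less advanced than C8-C1.

How do the shares of change in each bond compare between the two? The two members are about the same in the mean share of their change in bond order that the two forming bonds have made, the share of its change in bond order that C8-C1 has made, the share of its change in bond order that C7-O4 has made and the synchronicity, all at the transition state. And where on the path do these structures stand? The transition state is central in both members.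

Where does the step end? The reaction energy in electronic energy between the separate, relaxed molecules of the two sides at ωB97M-V/def2-TZVP//B3LYP-D3(BJ)/def2-SVP in the gas phase for the 2-furyl member, -27.9 kcal/mol, and that for the methoxymethyl member, -27.1 kcal/mol, are about the same.

Finally, look once more at the barriers: the barrier in electronic energy above the separated molecules at B3LYP-D3(BJ)/def2-SVP in the gas phase for the methoxymethyl member, 20.7 kcal/mol, is higher than that for the 2-furyl member, 18.1 kcal/mol.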